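`C[C:1](=[CH2:2])[C:9](C)(O)[C:5](=O)O`

Student: If I swap the hydroxy group on the migrating carbonyl carbon for an amino group, what happens to the barrier of this shift, and what does the transition state look like in each case?

Tutor: Let us begin with what both reactions share. Each starting material has an alkene, C1 and its methylene end C2, and next to C1 a carbon C9 that bears a methyl group, a hydroxy group and the carbonyl carbon C5. In both reactions C5 leaves C9 and lands on C2. The bond C9-C5 breaks and the bond C5-C2 forms. In the drawings C1-C2 drops to a single bond, and C9-C1 rises to a double bond, which leaves an enol. The reacting atoms C1, C2, C5 and C9 form a ring of four atoms at the transition state.

Now the one change. The hydroxy member is `C[C:1](=[CH2:2])[C:9](C)(O)[C:5](=O)O`, a carboxylic acid, and the amino member is `C[C:1](=[CH2:2])[C:9](C)(O)[C:5](N)=O`, a primary amide. The varied group stands on C5 itself, the atom that gives up one bond and takes on another. What does that do to the height of the barrier? How far has each of the two bonds at C5 come at the saddle point? Where does the charge sit?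

A word on conventions: barriers are counted from the minimum at the reactant end of the path; unless something else is named they are given in electronic energy, in the gas phase, at ωB97M-V/def2-TZVP//B3LYP-D3(BJ)/def2-SVP. As computed, from the amino member to the hydroxy member the barrier in electronic energy above the minimum at the reactant end of the path at ωB97M-V/def2-TZVP//B3LYP-D3(BJ)/def2-SVP in the gas phase goes down by 8.0 kcal/mol, from 81.7 kcal/mol to 73.7 kcal/mol.

For the look at the saddle points, by bond order is meant the Wiberg bond order in the IAO basis, by charge the IAO charge, at B3LYP-D3(BJ)/def2-SVP. The bond that C5 gives up is the one to ask about at the start. There, the share of its change in bond order that C9-C5 has made at the transition state of the hydroxy member, 42%, is smaller than the share of its change in bond order that C5-C9 has made at the transition state of the amino member, 61%. Then the bond that C5 takes on, where the share of its change in bond order that C2-C5 has made at the transition state of the amino member, 44%, is smaller than the share of its change in bond order that C5-C2 has made at the transition state of the hydroxy member, 53%. Within the amide, at the transition state of the amino member, C5-C9 is further along than C2-C5. As to the place of the saddle point on the path, the transition state is central in both members.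

Next come the charges on three of the reacting atoms. On the migrating carbon, the charge on C5 at the transition state of the hydroxy member, 0.49 e, is more positive than that at the transition state of the amino member, 0.43 e. On the carbon it departs from, the charge on C9 at the transition state of the amino member, 0.16 e, and that at the transition state of the hydroxy member, 0.17 e, are about the same. On the methylene end that receives it, the charge on C2 at the transition state of the amino member, -0.41 e, is more negative than that at the transition state of the hydroxy member, -0.34 e.

Where does each step end? In the calculation, the reaction energy in electronic energy between the minima at the two ends of the path at ωB97M-V/def2-TZVP//B3LYP-D3(BJ)/def2-SVP in the gas phase for the hydroxy member, -3.4 kcal/mol, is lower than that for the amino member, 1.1 kcal/mol.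

Which charge goes along with the barrier in this pair? In this pair the lower barrier in electronic energy above the minimum at the reactant end of the path at ωB97M-V/def2-TZVP//B3LYP-D3(BJ)/def2-SVP in the gas phase goes with the less negative charge on C2 at the transition state.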